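How high is the barrier for this step, and how much does the number differ from one level of theory to another?

Let us take it slowly and begin with the drawing, since everything else hangs on it: `C[C:5]([CH3:4])=[C:3](C)/[CH:6]=[N:2]/c1cccc(F)c1>>C[C:5](=[CH2:4])/[C:3](C)=[CH:6]\[NH:2]c1cccc(F)c1`

Look at the left side. N2 carries a fluorophenyl ring and is joined by a double bond to C6, and C6 carries a single hydrogen. C6 is bonded to C3, which carries a methyl group and is joined by a double bond to C5. C5 carries two methyl groups, and C4 is the carbon of one of them, with H4 on it.

Now compare the right side. The former H4 stands on N2: H4-N2 forms and H4-C4 breaks. C4-C5 rises to a double bond and C3-C6 rises to a double bond, while C5-C3 drops to a single bond and C6-N2 drops to a single bond.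

The step drawn here, read from left to right, is a [1,5] sigmatropic shift of hydrogen from a methyl group, cis to the imine carbon and facing the lone pair of nitrogen, to the nitrogen of a 1-azadiene, giving a dienamine.

The saddle point and the minima on both sides were optimised at B3LYP-D3(BJ)/def2-SVP, and each other level you will meet here is a single point on those geometries. That leaves three open questions. What does going to each other level do to the barrier? How high is the barrier at each level? And what becomes of the reaction energy?

The level is B3LYP-D3(BJ)/def2-SVP in the gas phase, the energies are given in electronic energy and a barrier is counted from the reactant at its lowest located minimum, unless something else is named.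

Take the shifts one at a time, beginning with the two levels that keep the basis set of the optimisation. In electronic energy in the gas phase, the change from B3LYP-D3(BJ)/def2-SVP to B3LYP/def2-SVP//B3LYP-D3(BJ)/def2-SVP moves the barrier, counted from the reactant at its lowest located minimum, by 0.8 kcal/mol: the two values count as about the same. Now the second of these two levels. In electronic energy in the gas phase, the change from B3LYP-D3(BJ)/def2-SVP to ωB97X-D/def2-SVP//B3LYP-D3(BJ)/def2-SVP raises the barrier, counted from the reactant at its lowest located minimum, by 1.3 kcal/mol.

Next, keep the functional of the optimisation and change the basis set. In electronic energy in the gas phase, the change from B3LYP-D3(BJ)/def2-SVP to B3LYP-D3(BJ)/6-31G(d)//B3LYP-D3(BJ)/def2-SVP raises the barrier, counted from the reactant at its lowest located minimum, by 3.8 kcal/mol. Then comes the other basis set. In electronic energy in the gas phase, the change from B3LYP-D3(BJ)/def2-SVP to B3LYP-D3(BJ)/def2-TZVP//B3LYP-D3(BJ)/def2-SVP raises the barrier, counted from the reactant at its lowest located minimum, by 2.2 kcal/mol.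

One level remains, with another functional and another basis set. In electronic energy in the gas phase, the change from B3LYP-D3(BJ)/def2-SVP to M06-2X/6-31G(d)//B3LYP-D3(BJ)/def2-SVP raises the barrier, counted from the reactant at its lowest located minimum, by 5.3 kcal/mol.

Now for the barriers themselves, in the same order. The level of the optimisation has a barrier that comes to 26.2 kcal/mol above the reactant at its lowest located minimum, in electronic energy at B3LYP-D3(BJ)/def2-SVP in the gas phase. The first single point yields a barrier that comes to 27.0 kcal/mol above the reactant at its lowest located minimum, in electronic energy at B3LYP/def2-SVP//B3LYP-D3(BJ)/def2-SVP in the gas phase. Beside it stands a barrier that comes to 27.5 kcal/mol above the reactant at its lowest located minimum, in electronic energy at ωB97X-D/def2-SVP//B3LYP-D3(BJ)/def2-SVP in the gas phase. With the basis set changed, the calculation returns a barrier that comes to 30.0 kcal/mol above the reactant at its lowest located minimum, in electronic energy at B3LYP-D3(BJ)/6-31G(d)//B3LYP-D3(BJ)/def2-SVP in the gas phase. The next single point has a barrier that comes to 28.4 kcal/mol above the reactant at its lowest located minimum, in electronic energy at B3LYP-D3(BJ)/def2-TZVP//B3LYP-D3(BJ)/def2-SVP in the gas phase. For the remaining level, the computed value is a barrier that comes to 31.5 kcal/mol above the reactant at its lowest located minimum, in electronic energy at M06-2X/6-31G(d)//B3LYP-D3(BJ)/def2-SVP in the gas phase.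

Finally, turn to the two ends of the step, in the same order of levels. The level of the optimisation has a reaction energy that comes to 2.2 kcal/mol between the reactant and the product, each at its lowest located minimum, in electronic energy at B3LYP-D3(BJ)/def2-SVP in the gas phase. The first single point yields a reaction energy that comes to 2.9 kcal/mol between the reactant and the product, each at its lowest located minimum, in electronic energy at B3LYP/def2-SVP//B3LYP-D3(BJ)/def2-SVP in the gas phase. Beside it stands a reaction energy that comes to 1.6 kcal/mol between the reactant and the product, each at its lowest located minimum, in electronic energy at ωB97X-D/def2-SVP//B3LYP-D3(BJ)/def2-SVP in the gas phase. With the basis set changed, the calculation returns a reaction energy that comes to 6.5 kcal/mol between the reactant and the product, each at its lowest located minimum, in electronic energy at B3LYP-D3(BJ)/6-31G(d)//B3LYP-D3(BJ)/def2-SVP in the gas phase. The next single point has a reaction energy that comes to 3.0 kcal/mol between the reactant and the product, each at its lowest located minimum, in electronic energy at B3LYP-D3(BJ)/def2-TZVP//B3LYP-D3(BJ)/def2-SVP in the gas phase. For the remaining level, the computed value is a reaction energy that comes to 5.4 kcal/mol between the reactant and the product, each at its lowest located minimum, in electronic energy at M06-2X/6-31G(d)//B3LYP-D3(BJ)/def2-SVP in the gas phase.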